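`CC(C)(C)[C:1](=[CH2:4])[CH2:9][O:5][C:2]#[N:3]>>CC(C)(C)[C:1]([CH2:4][N:3]=[C:2]=[O:5])=[CH2:9]`

`COC(=O)O[C:1](=[CH2:4])[CH2:9][O:5][C:2]#[N:3]>>COC(=O)O[C:1]([CH2:4][N:3]=[C:2]=[O:5])=[CH2:9]`

The two reactions shown share their class: either one, taken from left to right as drawn, is a [3,3]-sigmatropic rearrangement of an allylic cyanate or thiocyanate to an isocyanate or isothiocyanate.

Both the tert-butyl member and the methoxycarbonyloxy member change the same atoms, labelled alike in the two drawings. On the left-hand side of each stands an allylic cyanate: C1 carries a terminal methylene, C4, by a double bond and another methylene, C9, by a single bond, and C9 holds O5, which carries the cyano carbon C2, triple-bonded to N3. On the right-hand side stands an isocyanate: N3 now sits on C4, C2 stands between N3 and O5, and C9 is the terminal methylene. The right-hand side has the new bond N3-C4, and O5-C9 is lost. C2-O5 rises to a double bond. N3-C2 goes from triple to double. C9-C1 rises to a double bond, and C1-C4 drops to a single bond. The one group that is changed is the substituent on C1: tert-butyl in the tert-butyl member, joined through its quaternary carbon, and methoxycarbonyloxy in the methoxycarbonyloxy member, joined through an oxygen. On each side it sits directly on C1, an atom whose bonds change, and next to C4 and C9, the carbons of the bonds that form and break.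

Lower means further towards the negative; at 1.0 kcal/mol or less apart, two reaction energies are too close to call; either member's reaction energy is a difference between the reactant and the product, each at its lowest located minimum: right-hand side less left-hand side; the reaction energies compared come from the single level B3LYP-D3(BJ)/def2-SVP, for the gas phase; reactants and products keep the structures optimised at B3LYP-D3(BJ)/def2-SVP, where their harmonic frequencies are computed as well; the conditions behind a free energy are an ideal gas at 1 atm for each molecule, and 298.15 K.

In electronic energy the reaction energy of the tert-butyl member is -29.8 kcal/mol and that of the methoxycarbonyloxy member -31.5 kcal/mol: a difference of 1.7 kcal/mol, and the methoxycarbonyloxy member lies lower.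

The tert-butyl member's reaction energy in free energy amounts to -29.3 kcal/mol, the methoxycarbonyloxy member's to -31.9 kcal/mol; the methoxycarbonyloxy member's reaction energy is the lower of the two, by 2.6 kcal/mol.

Subtracting the tert-butyl member's reaction energy from the methoxycarbonyloxy member's gives the energy of a formal exchange: the methoxycarbonyloxy member's reaction forwards, the tert-butyl member's backwards.

On going from electronic energy to free energy the reaction energy of the tert-butyl member shifts by +0.5 kcal/mol, the one of the methoxycarbonyloxy member by -0.4 kcal/mol; the difference between the two changes by 0.9 kcal/mol, from -1.7 kcal/mol to -2.6 kcal/mol.

From 147 reactions of this class 205 pairs were formed and counted: by size, reaction energies shift by 0.6 kcal/mol in the median and differences change by 0.7 kcal/mol; eight in ten differences change by no more than 1.3 kcal/mol; a lower member is named in electronic energy in 151 pairs; in free energy that member stays lower in 121, gives way in none, and the call is too close in 30; that count includes this pair.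

If a further pair from the class is to be judged, no correction is applied: the difference in electronic energy is taken over in free energy, and eight times out of ten that misses by 1.3 kcal/mol or less; the ranking is kept in 121 of 151 ranked pairs; here the difference is no steadier than a single reaction energy, whose median shift is 0.6 kcal/mol against 0.7 kcal/mol; what is measured is the change of the kind of energy, not the error of the harmonic treatment.

In this pair the difference changes by 0.9 kcal/mol, within the rule's 1.3 kcal/mol; in electronic energy as in free energy, the lower reaction energy belongs to the methoxycarbonyloxy member.

How often such an estimate holds was counted on some computed cases of the class; for further cases it may hold less often.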